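Note to self on this one: start at the reactant end of the path, with every bond still as drawn on the left of the arrow, and read forward from there. The reaction as drawn: `C[C:7](=[S:9])[O:5][c:2]1ccccc1Br>>C[C:7]([S:9][c:2]1ccccc1Br)=[O:5]`.

On the left, C7 carries a methyl group, a double bond to S9 and a single bond to O5. O5 in turn is bonded to C2, a carbon of the ring. The ring has six carbons, and a bromine is bonded to one of them. That carbon is the direct neighbour of C2. On the right, C2 is bonded to S9 and O5 has the double bond to C7. Both sides hold the same atoms, and C7 stays bonded to both O5 and S9. So C2-S9 forms and C2-O5 breaks. O5-C7 rises to a double bond and C7-S9 drops to a single bond. The methyl group and the bromine stay where they are as drawn.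

The step drawn here, read from left to right, is a 1,3 shift of an aryl group from oxygen to sulfur in O-aryl thiono compounds.

Two conventions for everything that comes next. Unless something else is named, barriers are counted from the minimum at the reactant end of the path and given in electronic energy, in the gas phase, at B3LYP-D3(BJ)/def2-SVP. The charges are IAO charges and the bond orders are of Wiberg's kind, in the IAO basis.

The labels to keep in mind from here on are C2-S9 and C2-O5, the two bonds drawn as forming and breaking. Watch C2, the atom that trades O5 for S9: 23% into the stretch of the path in which the bonds change, the electronic energy at B3LYP-D3(BJ)/def2-SVP in the gas phase stands at 28.9 kcal/mol above the minimum at the reactant end of the path; C2-S9 is 2.43 Å long (bond order 0.19), C2-O5 is 1.58 Å long (0.81).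

The next thing to place on the path is the saddle point. Where does the transition state lie? The transition state comes at 50% of the stretch of the path in which the bonds change.

How high does it stand? The transition state carries a 41.5 kcal/mol barrier above the minimum at the reactant end of the path, in electronic energy at B3LYP-D3(BJ)/def2-SVP in the gas phase. Beside it, the calculation gives a 43.5 kcal/mol barrier above the minimum at the reactant end of the path, in electronic energy at ωB97M-V/def2-TZVP//B3LYP-D3(BJ)/def2-SVP in the gas phase.

Is the transition state early, central or late? Early or late is judged here by the bond orders: on average the two forming and breaking bonds have come 54% of their way at the transition state (early under 40%, late over 60%), which makes it central; the place on the way, in per cent of the stretch, is a second measure. The path runs in one stage.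

Back to the same atoms, C2, S9 and O5: 98% into the stretch of the path in which the bonds change, the electronic energy at B3LYP-D3(BJ)/def2-SVP in the gas phase stands at 14.5 kcal/mol above the minimum at the reactant end of the path; C2-S9 is 1.97 Å long (bond order 0.95), C2-O5 is 2.26 Å long (0.04). At 98% of that stretch the path is not yet at its end: the energy there lies 25.0 kcal/mol above the minimum at the product end of the path. The step has a reaction energy that comes to -10.5 kcal/mol between the minima at the two ends of the path, in electronic energy at B3LYP-D3(BJ)/def2-SVP in the gas phase.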